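What could the forecaster see? Structures, the bonds that change, the level, the medium and the question. What could it not see? Any number of the calculation. I begin where it began, with the drawing.

The step as drawn is `N#Cc1cccc(-[c:9]2[n:5][n:2][cH:8][n:6][n:11]2)c1.C[C:3]#[CH:7]>>C[C:3]1=[CH:7][C@@H:8]2[N:2]=[N:5][C@@:9]1(c1cccc(C#N)c1)[N:11]=[N:6]2`. As drawn, from left to right, this step is a Diels-Alder reaction of an azine with an alkyne. Partner A is `N#Cc1cccc(-[c:9]2[n:5][n:2][cH:8][n:6][n:11]2)c1`, which bears N2, N5, N6, C8, C9 and N11, and partner B is `[CH:7]#[C:3]C`, which bears C3 and C7.

I read the drawing before anything else. Partner A carries a six-membered ring. C9 bears the cyanophenyl group and C8 bears a hydrogen. C3 bears a methyl group and C7 bears a hydrogen. Two bonds form: C9-C3 and C8-C7. C9-N5, C9-N11, N2-C8 and N6-C8 drop to single bonds. N5-N2 and N11-N6 rise to double bonds. C3-C7 drops to a double bond. I commit to that reading and move on.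

Now the forecaster's reasoning. The forecaster argued that the two forming bonds should differ. C8-C7 should be the shorter bond, since C8 should be the less hindered and more electron-poor end and C7 should be the unsubstituted alkyne carbon. The aryl group on C9, the methyl group on C3 and an electronic mismatch at that end should keep C9-C3 longer.

The forecaster reasoned that the cyanophenyl group would draw density out of the ring. The methyl group should lift the filled level of the alkyne a little. The forecaster judged the alkyne a stiff partner with weak polarization. The ring should also pay a price at the transition state for what it gives up. The forecaster inferred a figure for the barrier from these points, counted from the complex of the two partners.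

The forecaster expected a strongly downhill reaction, and it reasoned that the polarized orbitals would let bonding begin at long range. The forecaster concluded that the transition state would sit early on the path, with both bonds still long.

Now I open the calculation. Geometry comes first, at the end that carries the aryl group. The optimised saddle point has a C9-C3 distance of 2.44 Å at the transition state. The forecast of 2.40 Å for C9-C3 came out 0.04 Å too short, which counts as a hit.

I go to the other end of the ring. The new bond at C8 stands at a C8-C7 distance of 2.00 Å. The forecast of 2.18 Å for C8-C7 came out 0.18 Å too long.

For scale I want the finished bonds. The adduct has a C9-C3 distance of 1.51 Å at the product end of the path and a C8-C7 distance of 1.49 Å.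

Energies next. Unless the sentence names something else, read every energy as electronic energy at ωB97M-V/def2-TZVP on geometries from B3LYP-D3(BJ)/def2-SVP in the gas phase and every barrier as measured from the complex of the two partners.

I take the frontier orbitals next. One side offers the HOMO of partner A at -6.8 eV at B3LYP-D3(BJ)/def2-SVP and the LUMO of partner A at -3.3 eV at B3LYP-D3(BJ)/def2-SVP. The other side offers the HOMO of partner B at -7.3 eV at B3LYP-D3(BJ)/def2-SVP and the LUMO of partner B at 1.3 eV at B3LYP-D3(BJ)/def2-SVP. The gap from the HOMO of partner B to the LUMO of partner A at B3LYP-D3(BJ)/def2-SVP, 4.0 eV, is smaller than the gap from the HOMO of partner A to the LUMO of partner B at B3LYP-D3(BJ)/def2-SVP, 8.1 eV.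

What does the bending cost? The electronic distortion energy of partner A at B3LYP-D3(BJ)/def2-SVP in the gas phase, 18.4 kcal/mol, is larger than that of partner B, 11.8 kcal/mol. I close that account with the attraction between the bent partners. The 18.4 kcal/mol of electronic energy to distort partner A, the 11.8 kcal/mol of electronic energy to distort partner B and the electronic interaction energy of -17.5 kcal/mol between them add up to the barrier of 12.7 kcal/mol in electronic energy above the separated molecules at B3LYP-D3(BJ)/def2-SVP in the gas phase.

Now the height that I came for. The calculation arrives at a 22.8 kcal/mol barrier above the complex of the two partners, in electronic energy at ωB97M-V/def2-TZVP//B3LYP-D3(BJ)/def2-SVP in the gas phase. The blind forecast of 22.0 kcal/mol for the barrier in electronic energy above the complex of the two partners at ωB97M-V/def2-TZVP//B3LYP-D3(BJ)/def2-SVP in the gas phase came out 0.8 kcal/mol too low, which counts as a hit.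

Then the far end of the path. The whole step carries a reaction energy of -31.8 kcal/mol between the minima at the two ends of the path, in electronic energy at ωB97M-V/def2-TZVP//B3LYP-D3(BJ)/def2-SVP in the gas phase.

One question remains: how far has everything moved at the saddle point? By bond order is meant the Wiberg bond order in the IAO basis, by charge the IAO charge, at B3LYP-D3(BJ)/def2-SVP.

Charge comes next. Partner B has given up 0.14 e of charge at the transition state, and partner A has taken up 0.14 e of charge at the transition state. On the ring side I read 0.22 e on C9 at the reactant end of the path and 0.16 e on C9 at the transition state. On the alkyne side I read -0.26 e on C7 at the reactant end of the path and -0.20 e on C7 at the transition state.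

Now the bonds themselves. The forming pair shows C9-C3 with a bond order of 0.22 and C8-C7 with a bond order of 0.42. The ring bonds at C9 show C9-N11 with a bond order of 1.25 and C9-N5 with a bond order of 1.25. At C8 I read N6-C8 with a bond order of 1.21 and N2-C8 with a bond order of 1.21. The nitrogen pairs show N11-N6 with a bond order of 1.60 and N5-N2 with a bond order of 1.60. The alkyne link shows C3-C7 with a bond order of 2.44.

C8-C7 is further along than C9-C3 at the transition state. Along the path the bonds change in one stage.

I put those bond orders on a scale from start to finish. C9-C3 has covered 22% of the way to its product bond order at the transition state, and C8-C7 has covered 40% of the way to its product bond order. The two forming bonds have made 31% of their change in bond order on average. The blind forecast that the transition state would be early holds: the transition state is early.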